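`CS(=O)(=O)[N:5]=[N+:1]=[N-:2].FC(F)(F)OC[C:4]#[CH:8]`

The one thing I vary in this series is the group on N5: methylsulfonyl, cyanomethyl, 4-(trifluoromethyl)phenyl or trimethylsilyl. The partner is always the same terminal alkyne, `C#CCOC(F)(F)F`, and the four azides are `CS(=O)(=O)N=[N+]=[N-]`, `N#CCN=[N+]=[N-]`, `[N-]=[N+]=Nc1ccc(C(F)(F)F)cc1` and `C[Si](C)(C)N=[N+]=[N-]`.

The reaction as drawn for the methylsulfonyl member is `CS(=O)(=O)[N:5]=[N+:1]=[N-:2].FC(F)(F)OC[C:4]#[CH:8]>>CS(=O)(=O)[n:5]1[n:1][n:2][c:4](COC(F)(F)F)[cH:8]1`, and the other three differ from it only in the group on N5. Two bonds form, N5-C8 and N2-C4. N5 is the azide nitrogen that carries the group, N2 is the terminal azide nitrogen with the formal minus charge, and N1 sits between them with the formal plus charge. On the alkyne, C8 is the carbon that bears hydrogen, and C4 is the carbon that bears the methylene of the side chain. Nothing leaves: every atom of both partners ends up in the product, a five-membered ring of N5, N1, N2, C4 and C8, with the group still on N5 and the side chain on C4.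

What differs sits directly on N5, a reacting atom. Sorted by the atom bonded to N5, there are three kinds. The methylsulfonyl member has sulfur there, which also holds two doubly bonded oxygens and a methyl. The trimethylsilyl member has silicon, with three methyls. The other two have carbon, but of different sorts: in the cyanomethyl member it is a methylene that carries a cyano group, and in the 4-(trifluoromethyl)phenyl member it is a carbon of a benzene ring, with the trifluoromethyl group para to N5.

Open points for myself: how high is the barrier for each group, what do the transition states look like, and which other quantity changes from member to member along with the barrier?

Convention for these notes: here the level is ωB97M-V/def2-TZVP//B3LYP-D3(BJ)/def2-SVP in the gas phase, energies are told in electronic energy and a barrier is measured from the separated molecules, save where something else is named. Start with the methylsulfonyl and cyanomethyl members: the barrier in electronic energy above the separated molecules at ωB97M-V/def2-TZVP//B3LYP-D3(BJ)/def2-SVP in the gas phase for the methylsulfonyl member, 19.5 kcal/mol, is higher than that for the cyanomethyl member, 17.2 kcal/mol. For the remaining pair, the barrier in electronic energy above the separated molecules at ωB97M-V/def2-TZVP//B3LYP-D3(BJ)/def2-SVP in the gas phase for the 4-(trifluoromethyl)phenyl member, 18.2 kcal/mol, and that for the trimethylsilyl member, 19.0 kcal/mol, are about the same. The whole set spans a range of 2.3 kcal/mol between the lowest and the highest value of the barrier in electronic energy above the separated molecules at ωB97M-V/def2-TZVP//B3LYP-D3(BJ)/def2-SVP in the gas phase in the series. The geometry method spans a range of 2.1 kcal/mol between the lowest and the highest value of the barrier in electronic energy above the separated molecules at B3LYP-D3(BJ)/def2-SVP in the gas phase in the series.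

Next, the saddle points. By bond order is meant the Wiberg bond order in the IAO basis, at B3LYP-D3(BJ)/def2-SVP. The transition state is early in all four members. Which of the two new bonds has come further in each member? For the trimethylsilyl member, N5-C8 has covered 25% of the way to its product bond order at the transition state of the trimethylsilyl member, and N2-C4 has covered 22% of the way to its product bond order. At the transition state of the trimethylsilyl member, N5-C8 and N2-C4 are about equally far along. Turning to the methylsulfonyl member, the two forming bonds have made 23% of their change in bond order on average at the transition state of the methylsulfonyl member, and at the transition state of the methylsulfonyl member, N5-C8 and N2-C4 are about equally far along. Now the cyanomethyl member: the two forming bonds have made 21% of their change in bond order on average at the transition state of the cyanomethyl member, and at the transition state of the cyanomethyl member, N5-C8 and N2-C4 are about equally far along. At the transition state of the 4-(trifluoromethyl)phenyl member, N2-C4 and N5-C8 are about equally far along, and the two forming bonds have made 22% of their change in bond order on average at the transition state of the 4-(trifluoromethyl)phenyl member.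

How evenly do the two bonds change, as one number per member? The optimised structures carry a synchronicity of 1.00 at the transition state of the 4-(trifluoromethyl)phenyl member and a synchronicity of 0.97 at the transition state of the cyanomethyl member. Beside them stand a synchronicity of 0.95 at the transition state of the methylsulfonyl member and a synchronicity of 0.93 at the transition state of the trimethylsilyl member.

And a length? The calculation has an N2-C4 distance of 2.18 Å at the transition state of the 4-(trifluoromethyl)phenyl member and an N2-C4 distance of 2.20 Å at the transition state of the trimethylsilyl member. The remaining two members come with an N2-C4 distance of 2.22 Å at the transition state of the cyanomethyl member and an N2-C4 distance of 2.23 Å at the transition state of the methylsulfonyl member.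

Now the reaction energies. In rising order of the reaction energy in electronic energy between the separate, relaxed molecules of the two sides at ωB97M-V/def2-TZVP//B3LYP-D3(BJ)/def2-SVP in the gas phase: the cyanomethyl member, -76.1 kcal/mol; the 4-(trifluoromethyl)phenyl member, -73.7 kcal/mol; the trimethylsilyl member, -70.3 kcal/mol; the methylsulfonyl member, -68.1 kcal/mol. Does the reaction energy go along with the barrier here? Among the four members, in every pair that differs in both, the lower barrier in electronic energy above the separated molecules at ωB97M-V/def2-TZVP//B3LYP-D3(BJ)/def2-SVP in the gas phase goes with the lower reaction energy between the separate, relaxed molecules of the two sides.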